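Which bonds have to be made and broken in `C[C:3]#[N+:1][CH2-:7].COC[CH:9]=[C:5](C)C>>COC[C@H:9]1[CH2:7][N:1]=[C:3](C)[C:5]1(C)C`? C3-C5 is a new bond, C7-C9 is a new bond, N1-C3 drops from a triple to a double bond, and C5-C9 drops to a single bond; no bond breaks outright. In the reactant N1 bears the formal positive charge and C7 the formal negative charge; C3 carries a methyl group, C5 two methyl groups and C9 a methoxymethyl group. The product holds a five-membered ring of C3, C5, C9, C7 and N1. The step drawn here, read from left to right, is a 1,3-dipolar cycloaddition of a nitrile ylide to an alkene. The saddle point and the minima on both sides were optimised at B3LYP-D3(BJ)/def2-SVP, and every other level here is a single point on those geometries.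

A sceptic wants two things settled. How high is the barrier, and how far does that figure depend on the level at which it is quoted? Any figure needs its terms stated: unless something else is named, an energy here is an electronic energy at B3LYP-D3(BJ)/def2-SVP in the gas phase and a barrier is counted from the separated molecules.

What does each change of level do to the number? Begin with the dispersion term. At B3LYP-D3(BJ)/def2-SVP, in electronic energy, the D3(BJ) dispersion term lowers the barrier, counted from the separated molecules, by 9.0 kcal/mol. Now the other levels, each taken from the geometry's own level, one at a time. From B3LYP-D3(BJ)/def2-SVP to M06-2X/6-311+G(d,p)//B3LYP-D3(BJ)/def2-SVP the barrier, counted from the separated molecules, rises by 1.9 kcal/mol; both barriers are in electronic energy in the gas phase. The next single point changes the basis set. From B3LYP-D3(BJ)/def2-SVP to M06-2X/6-31G(d)//B3LYP-D3(BJ)/def2-SVP the barrier, counted from the separated molecules, moves by 0.4 kcal/mol: the two values count as about the same; both barriers are in electronic energy in the gas phase. What of a different functional? From B3LYP-D3(BJ)/def2-SVP to PBE0-D3(BJ)/def2-TZVP//B3LYP-D3(BJ)/def2-SVP the barrier, counted from the separated molecules, rises by 1.6 kcal/mol; both barriers are in electronic energy in the gas phase. And the remaining level? From B3LYP-D3(BJ)/def2-SVP to ωB97X-D/def2-SVP//B3LYP-D3(BJ)/def2-SVP the barrier, counted from the separated molecules, rises by 2.2 kcal/mol; both barriers are in electronic energy in the gas phase.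

Those are shifts; what are the barriers themselves? With the saddle point and the minima on both sides kept as optimised at B3LYP-D3(BJ)/def2-SVP, the barrier in electronic energy above the separated molecules in the gas phase comes to 4.7 kcal/mol at B3LYP-D3(BJ)/def2-SVP, 13.7 kcal/mol at B3LYP/def2-SVP, 6.6 kcal/mol at M06-2X/6-311+G(d,p), 5.1 kcal/mol at M06-2X/6-31G(d), 6.3 kcal/mol at PBE0-D3(BJ)/def2-TZVP and 6.9 kcal/mol at ωB97X-D/def2-SVP.

What does the whole step amount to, from one side of the arrow to the other? The calculation finds a reaction energy of -71.5 kcal/mol at B3LYP-D3(BJ)/def2-SVP in the gas phase, in electronic energy, between the separate, relaxed molecules of the two sides. Beside it stands a reaction energy of -62.4 kcal/mol at B3LYP/def2-SVP//B3LYP-D3(BJ)/def2-SVP in the gas phase, in electronic energy, between the separate, relaxed molecules of the two sides. A further single point gives a reaction energy of -77.6 kcal/mol at M06-2X/6-311+G(d,p)//B3LYP-D3(BJ)/def2-SVP in the gas phase, in electronic energy, between the separate, relaxed molecules of the two sides. Then comes a reaction energy of -82.1 kcal/mol at M06-2X/6-31G(d)//B3LYP-D3(BJ)/def2-SVP in the gas phase, in electronic energy, between the separate, relaxed molecules of the two sides. Another entry is a reaction energy of -76.9 kcal/mol at PBE0-D3(BJ)/def2-TZVP//B3LYP-D3(BJ)/def2-SVP in the gas phase, in electronic energy, between the separate, relaxed molecules of the two sides. The remaining level has a reaction energy of -81.4 kcal/mol at ωB97X-D/def2-SVP//B3LYP-D3(BJ)/def2-SVP in the gas phase, in electronic energy, between the separate, relaxed molecules of the two sides.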